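Notes to self on what "the barrier" means for one cycloaddition. Start with the drawn structures. The diene `[CH2:8]=[C:6](C)[C:3](=[CH2:7])F` is a four-carbon chain, C7, C3, C6, C8. Fluorine sits on C3 and a methyl group sits on C6, and both ends, C7 and C8, are plain methylene groups. The partner `COC(=O)[CH:4]=[O:5]` is an aldehyde, C4 doubly bonded to O5, and C4 is joined directly to a methyl ester group. In the product `COC(=O)[C@@H:4]1[CH2:7][C:3](F)=[C:6](C)[CH2:8][O:5]1` everything is tied into one ring that holds O5. C7-C4 forms and C8-O5 forms. C3-C6 rises to a double bond, while C7-C3, C6-C8 and C4-O5 each drop to a single bond. At the transition state the reacting atoms form a ring of six atoms, and the arrangement is endo, with the ester carbonyl group s-trans to the reacting C4-O5 double bond.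

Now the blind reasoning from the structures alone. The forecaster reasoned that the ester group next to C4 drains electron density from the aldehyde and so makes it a good partner for the diene. It thought that the methyl group feeds the diene and that the fluorine tempers it slightly. With no acid catalyst present, the forecaster expected a climb above that of a simple carbonyl-ene event but below that of a bare aldehyde cycloaddition. For the energy released, the forecaster argued that two pi bonds are traded for two sigma bonds. It reasoned that the pi bond given up at the aldehyde is a strong one, so the release should be moderate.

Convention before any energy: energies are given in electronic energy at ωB97M-V/def2-TZVP//B3LYP-D3(BJ)/def2-SVP in the gas phase, unless something else is named, and a barrier is counted from the separated molecules. For this saddle point the calculation finds a barrier of 16.9 kcal/mol in electronic energy above the separated molecules at ωB97M-V/def2-TZVP//B3LYP-D3(BJ)/def2-SVP in the gas phase. On the height of the climb, the blind forecast of 22.0 kcal/mol for the barrier in electronic energy above the separated molecules at ωB97M-V/def2-TZVP//B3LYP-D3(BJ)/def2-SVP in the gas phase came out 5.1 kcal/mol too high. Across the whole step the computed result is a reaction energy of -32.6 kcal/mol in electronic energy between the separate, relaxed molecules of the two sides at ωB97M-V/def2-TZVP//B3LYP-D3(BJ)/def2-SVP in the gas phase. The blind forecast of -20.0 kcal/mol for the reaction energy in electronic energy between the separate, relaxed molecules of the two sides at ωB97M-V/def2-TZVP//B3LYP-D3(BJ)/def2-SVP in the gas phase came out 12.6 kcal/mol too high.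

Next, same geometries, other levels. Side by side, the barrier in electronic energy above the separated molecules in the gas phase, always with the saddle point and the minima on both sides as optimised at B3LYP-D3(BJ)/def2-SVP, comes to 10.3 kcal/mol at B3LYP-D3(BJ)/def2-SVP, 18.4 kcal/mol at B3LYP/6-31G(d), 15.8 kcal/mol at M06-2X/6-311+G(d,p), 17.1 kcal/mol at M06-2X/def2-TZVP and 16.9 kcal/mol at ωB97M-V/def2-TZVP. The shifts against the geometry's own level are worth keeping apart. Set against B3LYP-D3(BJ)/def2-SVP, B3LYP/6-31G(d)//B3LYP-D3(BJ)/def2-SVP raises the barrier, counted from the separated molecules, by 8.1 kcal/mol, both in electronic energy in the gas phase. Set against B3LYP-D3(BJ)/def2-SVP, M06-2X/6-311+G(d,p)//B3LYP-D3(BJ)/def2-SVP raises the barrier, counted from the separated molecules, by 5.5 kcal/mol, both in electronic energy in the gas phase. Set against B3LYP-D3(BJ)/def2-SVP, M06-2X/def2-TZVP//B3LYP-D3(BJ)/def2-SVP raises the barrier, counted from the separated molecules, by 6.9 kcal/mol, both in electronic energy in the gas phase.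

Last, the continuum media. For toluene, going from the gas phase to a conductor-like polarizable continuum model of toluene at B3LYP-D3(BJ)/def2-SVP, in electronic energy, moves the barrier, counted from the separated molecules, by 0.0 kcal/mol, which counts as about the same. With the other toluene model, going from the gas phase to the SMD (solvation model based on density) continuum model of toluene at B3LYP-D3(BJ)/def2-SVP, in electronic energy, moves the barrier, counted from the separated molecules, by 0.1 kcal/mol, which counts as about the same. For acetonitrile, going from the gas phase to a conductor-like polarizable continuum model of acetonitrile at B3LYP-D3(BJ)/def2-SVP, in electronic energy, moves the barrier, counted from the separated molecules, by 0.1 kcal/mol, which counts as about the same. Going from the gas phase to the SMD (solvation model based on density) continuum model of acetonitrile at B3LYP-D3(BJ)/def2-SVP, in electronic energy, moves the barrier, counted from the separated molecules, by 0.4 kcal/mol, which counts as about the same.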